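How high is the barrier of the step `CC(C)(C)O[C@:5](Oc1ccccc1)([N@@H+:9]1CCC[C@@H]2[C@H]1CCC[C@H]2C(=O)O)[O-:4].[nH:8]1[c:7](=[O:2])cccc1>>C1[C@H]2[C@@H](CCC[C@H]2[N:9]([C@@:5](Oc2ccccc2)(OC(C)(C)C)[OH:4])CC1)C(O)=O.[n:8]1[c:7](cccc1)[OH:2]`, and how long are O4-H8 and H9-O2 at its transition state?

On seeing the structures, the forecaster thought that the pyridone would act as a shuttle working on both sides. The forecaster reasoned that in the gas phase nothing would stabilise the charge separation of the substrate. It judged that the alkoxide would be a very strong base and that the ammonium would be a strong acid. The forecaster concluded that removing the charge separation should release a great deal of energy, even after paying for the loss of what it mistook for the pyridone's preferred tautomer (in the gas phase the hydroxypyridine form is slightly more stable). The reactants should lie tightly joined by short contacts on both sides. The forecaster pictured a ring of contacts large enough to keep both transfers fairly linear. It also expected the geminal placing of O4 and N9 on C5 to bring the two sites close together. The barrier should therefore mainly reflect reorganising that ring of contacts, with no bond broken outright. For the saddle point, the forecaster reasoned that the alkoxide would be the more powerful partner. H8 should therefore sit largely on O4 there, leaving the pyridone ring briefly anionic. That anionic O2 should then pull H9 from the ammonium. The forecaster expected O4-H8 to be only slightly stretched beyond a normal hydroxyl bond. H9 should be nearer N9 or roughly in flight, and H9-O2 should be clearly longer than the final hydroxyl bond.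

The drawing shows a proton relay via 2-pyridone that turns a zwitterionic tetrahedral adduct into the neutral one.

As drawn, C5 in the substrate bears the tert-butoxy group, the phenoxy group, O4 and N9. O4 carries the formal negative charge, and N9 carries the formal positive charge and H9. The amine part consists of two fused six-membered rings carrying a carboxylic acid group. In the pyridone, H8 stands on N8, and O2 is doubly bonded to C7. Two bonds form, O4-H8 and H9-O2, and two break, N9-H9 and N8-H8. In the products, O4 bears the former H8, N9 is a neutral amine nitrogen, and the pyridine ring carries a hydroxyl group at C7.

The source of geometries and energies is OrbMol v2 (a neural network potential). Gas-phase electronic energy is meant, measured from the minimum on the reactant side; at the start of the path the molecules form a single complex.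

The step has a barrier of 6.6 kcal/mol. The blind guess of 3.0 kcal/mol for the barrier lies 3.6 kcal/mol under the calculated value. The start is one located arrangement of the partners, in one conformer, which need not be the lowest.

The two breaking bonds come next. The reactants have N9-H9 of length 1.04 Å at the path's start and N8-H8 measuring 1.05 Å at the path's reactant end. N9-H9 at the saddle point, 1.21 Å, is shorter than N8-H8, 1.61 Å.

The Wiberg bond orders are those of GFN2-xTB. The saddle point gives the breaking bonds N9-H9 with a bond order of 0.52 in the transition state and N8-H8 with a bond order of 0.15. The carbon-oxygen bonds at the two reacting oxygens show C5-O4 with a bond order of 1.05 and O2-C7 with a bond order of 1.30. The forming bonds have O4-H8 with a bond order of 0.70 and H9-O2 with a bond order of 0.35.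

Now the lengths of the forming bonds. In the product, the new hydroxyl group on the adduct has O4-H8 of length 0.99 Å at the product end, and the saddle point has an O4-H8 separation of 1.03 Å in the transition structure. The forecast of 1.10 Å for O4-H8 is 0.07 Å longer than the calculated value. The hydroxyl group on the pyridine ring has H9-O2 measuring 1.00 Å at the path's end, and the saddle point has H9-O2 at 1.31 Å at the saddle point. The guess of 1.40 Å for H9-O2 is 0.09 Å longer than the calculated value. The potential imitates ωB97M-V with def2-TZVPD. One shift fitted to DFT on like steps lowered the energy of the saddle point by three tenths of a kcal/mol. Zero-point energy is left out of the electronic energies, while a hydrogen moves in this step.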